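In `CC[N+:8](=[CH2:3])[O-:7].C/[N:6]=[CH:1]/CC(F)F>>CC[N:8]1[CH2:3][N:6](C)[C@@H:1](CC(F)F)[O:7]1`, the bonds to be made are C3-N6 and O7-C1, and C3-N8 and N6-C1 each drop to a single bond. The step drawn here, read from left to right, is a 1,3-dipolar cycloaddition of a nitrone to an imine.

What does the nitrone bring? In `[CH2:3]=[N+:8]([O-:7])CC`, N8 carries a formal positive charge and an ethyl group, and O7, singly bonded to N8, carries a formal negative charge. C3 is a methylene end, doubly bonded to N8, with two hydrogens and no further substituent.

What does the imine bring? In `C/[N:6]=[CH:1]/CC(F)F`, N6 bears a methyl group and is doubly bonded to C1. C1 bears one hydrogen and a two-carbon chain: a methylene group joined to a terminal carbon that holds two fluorine atoms and one hydrogen.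

Which atoms meet? The two ends of the nitrone, C3 and O7, meet the two ends of the imine double bond: C3 joins N6, and O7 joins C1. N8 and O7 stay bonded, by a single bond as drawn on both sides. At the saddle point the reacting atoms form a ring of five atoms, and its shape is endo.

What stands in the product? `CC[N:8]1[CH2:3][N:6](C)[C@@H:1](CC(F)F)[O:7]1` has a new five-membered ring, closed by the two new bonds, and neither formal charge remains. In it, N8 keeps the ethyl group, N6 the methyl group, C3 its two hydrogens, and C1 its hydrogen and the fluorinated chain; C1 is a stereocentre, drawn with one defined configuration.

Gas phase, electronic energies, barriers from the separated molecules; the geometries come from B3LYP-D3(BJ)/def2-SVP. This step's barrier is 2.8 kcal/mol at B3LYP-D3(BJ)/def2-SVP and 7.6 kcal/mol at ωB97M-V/def2-TZVP: it moves by +4.8 kcal/mol. Over 56 steps of the class, computed alike, that change has a median of +3.3 kcal/mol; its middle eight tenths run from +2.1 kcal/mol to +4.5 kcal/mol: this step lies over the upper end of that span. For a next step of this class computed alike: add the class's median to the barrier at B3LYP-D3(BJ)/def2-SVP and allow for 1.2 kcal/mol: in eight of ten or more of these steps the sum lay that near the barrier at ωB97M-V/def2-TZVP. For this step the sum did not come within the allowance: 6.1 kcal/mol, 1.5 kcal/mol from its barrier at ωB97M-V/def2-TZVP; with nothing added the two barriers lie 4.8 kcal/mol apart; this step is one of the 56 steps counted.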